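`C/[C:5]([OH:8])=[C:7](\C)[C:2](N)=O`

The ring in which the bonds change has four atoms at the saddle point, C2, C7, C5 and O8, in the reaction `C/[C:5]([OH:8])=[C:7](\C)[C:2](N)=O>>C[C:5]#[C:7]C.N[C:2](=O)[OH:8]`. Sorted by what happens to the bonds, this step stands with steps that start from one molecule, from a public data set, recomputed at one level, in which likewise a carbon-oxygen bond forms, a carbon-carbon bond breaks, a carbon-oxygen bond breaks and a carbon-carbon double bond becomes a triple bond. In the steps of one class the same bonds change and the same ones share an atom; the members have at most 10 non-hydrogen atoms.

What is the starting molecule? It is an enol and a primary amide in one open-chain molecule. C5 and C7 are joined by a double bond. C5 bears a methyl group and the hydroxyl oxygen O8. C7 bears a methyl group and the amide carbon C2, and C2 carries the amino group and a carbonyl oxygen. As drawn, O8 and C2 stand on one side of the double bond, and the two methyl groups stand on the other.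

Which bonds change between these atoms? C5-O8 breaks, and C2-C7 breaks. C2-O8 forms, a new bond between the hydroxyl oxygen and the amide carbon. C5-C7 rises to a triple bond.

What does each reacting atom bear in the products? The one reactant has become two molecules. In carbamic acid, C2 bears the amino group, the carbonyl oxygen and O8, now its hydroxyl group. In the alkyne, C5 and C7 each bear one methyl group and share the triple bond.

B3LYP-D3(BJ)/def2-SVP for energies, geometries and harmonic frequencies alike, an ideal gas at 298.15 K and 1 atm; in this class one molecule passes through the saddle point, and barriers count from the minimum at the reactant end of the path. Zero-point energy, thermal enthalpy and entropy all change on the way up; the first two changes, and minus the temperature times the third, make the electronic barrier a free energy of activation. In electronic energy the barrier is 98.0 kcal/mol, in free energy 94.7 kcal/mol: this step's correction comes to -3.3 kcal/mol. The entropy term alone comes to -0.3 kcal/mol: a single molecule keeps its translation and nearly all its rotation on the way to the saddle point. 78 of this class's steps give a median correction of -3.0 kcal/mol; their middle four fifths span -4.5 kcal/mol to -2.0 kcal/mol; the step told here lies inside that range. With 3.0 kcal/mol taken off, the electronic barrier met the barrier in free energy within 1.5 kcal/mol in at least four of five counted steps; the same serves for a further step of the class. Checked on this step itself: 95.0 kcal/mol from the rule, 94.7 kcal/mol from the calculation, a distance of 0.3 kcal/mol, inside the margin.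

How often such an estimate holds was counted on some computed cases of the class; for further cases it may hold less often.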